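`C/[CH:8]=[N+:5](/C)[O-:6].c1coc(C[C:3]#[CH:7])n1`

Two bonds have to be made, C8-C7 and O6-C3, in the reaction `C/[CH:8]=[N+:5](/C)[O-:6].c1coc(C[C:3]#[CH:7])n1>>C[C@@H:8]1[N:5](C)[O:6][C:3](Cc2ncco2)=[CH:7]1`. The drawing breaks none outright: C8-N5 drops to a single bond, and C7-C3 goes from a triple to a double bond.

The nitrone `C/[CH:8]=[N+:5](/C)[O-:6]` carries the formal positive charge on N5 and the formal negative charge on O6. N5 bears a methyl group and is double-bonded to C8, which bears a second methyl group and one hydrogen. The alkyne `c1coc(C[C:3]#[CH:7])n1` has its triple bond between C7, the terminal carbon with its hydrogen, and C3, which bears a methylene group leading to an oxazole ring. In the product `C[C@@H:8]1[N:5](C)[O:6][C:3](Cc2ncco2)=[CH:7]1`, O6 is bonded to C3 and C8 to C7, so a ring closes through N5, O6, C3, C7 and C8. Its double bond lies between C3 and C7, the formal charges are gone, and C8 has become a stereocentre. As drawn, from left to right, this step is a 1,3-dipolar cycloaddition of a nitrone to an alkyne.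

The two ends are thus drawn, and what lies between them is for the calculation to tell. Energies along the way need a convention: unless something else is named, barriers are counted from the complex of the two partners and given in electronic energy, in the gas phase, at B3LYP-D3(BJ)/def2-SVP. Bond orders need one too: the charges are IAO charges and the bond orders are of Wiberg's kind, in the IAO basis.

How long are C8-C7 and O6-C3 at the opening of the stretch of the path in which they change? Once 2% of the stretch of the path in which the bonds change lies behind, the electronic energy at B3LYP-D3(BJ)/def2-SVP in the gas phase has come to 7.3 kcal/mol above the complex of the two partners; C8-C7 measures 2.65 Å (bond order 0.05), O6-C3 measures 2.51 Å (0.06).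

How high does the path climb between its two ends? The calculation puts this climb at a barrier of 17.0 kcal/mol in electronic energy above the complex of the two partners at B3LYP-D3(BJ)/def2-SVP in the gas phase. Beside it stands a barrier of 19.2 kcal/mol in electronic energy above the complex of the two partners at ωB97M-V/def2-TZVP//B3LYP-D3(BJ)/def2-SVP in the gas phase.

Where does the transition state lie? The transition state is reached at 39% of the stretch of the path in which the bonds change.

And by the bond orders of the two forming bonds, is it early or late? Early or late is judged here by the bond orders: on average the two forming bonds have come 31% of their way at the transition state (early under 40%, late over 60%), which makes it early; the place on the way, in per cent of the stretch, is a second measure. The path runs in one stage.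

Back to C8-C7 and O6-C3: how long are they on the product side of the transition state? Once 77% of the stretch of the path in which the bonds change lies behind, the electronic energy at B3LYP-D3(BJ)/def2-SVP in the gas phase has come to 8.0 kcal/mol below the complex of the two partners; C8-C7 measures 1.73 Å (bond order 0.85), O6-C3 measures 1.74 Å (0.74). The path goes on beyond the point at 77% of that stretch: the energy there is still 32.3 kcal/mol above the minimum at the product end of the path. For the whole step the calculation arrives at a -40.3 kcal/mol reaction energy in electronic energy between the minima at the two ends of the path at B3LYP-D3(BJ)/def2-SVP in the gas phase.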